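`C/[N:6]=[N+:4](\C)[N-:9]C(=O)C(F)(F)F.c1cc([C:7]#[CH:8])co1`

How far along its path does the saddle point of this step lie, and does the step go with the others of its class?

Begin with the ring of atoms in which the bonds change: at the saddle point five atoms, N6, N4, N9, C8 and C7, stand in a ring, and the reaction as drawn shows where each of them comes from: `C/[N:6]=[N+:4](\C)[N-:9]C(=O)C(F)(F)F.c1cc([C:7]#[CH:8])co1>>C[N:6]1[N:4](C)[N:9](C(=O)C(F)(F)F)[CH:8]=[C:7]1c1ccoc1`. As drawn, from left to right, this step is a 1,3-dipolar cycloaddition of an azimine to an alkyne.

Take the azimine. It is an open chain of three nitrogens, N6, N4 and N9. N6 carries a methyl group and is drawn with a double bond to N4. N4, the middle nitrogen, carries a second methyl group and a formal positive charge. N9 carries a formal negative charge, and a trifluoroacetyl group sits on it: a carbonyl carbon is bonded directly to N9, with a carbon bearing three fluorines beyond it. The two ends of the chain therefore differ, with a methyl group on N6 and an acyl group on N9.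

Now the alkyne. C7 and C8 are joined by a triple bond. C8 is the terminal carbon and bears one hydrogen. C7 bears a furan ring, attached through a ring carbon that is not itself bonded to the ring oxygen. The furan ring holds one oxygen and four carbons.

Read across the arrow. Two new bonds form. N6-C7 is a new bond, joining the methyl-bearing end of the chain to the furan-bearing carbon. N9-C8 is a new bond, joining the acyl-bearing end of the chain to the carbon with the hydrogen. N6-N4 drops to a single bond. C7-C8 drops to a double bond. The formal charges on N4 and N9 are gone in the product, where the three nitrogens and the two carbons are linked in one ring. In that product N6 and N4 keep their methyl groups, N9 keeps the trifluoroacetyl group, C7 keeps the furan ring and C8 keeps its hydrogen. The two methyl groups stand on neighbouring ring nitrogens, and the furan ring and the trifluoroacetyl group stand on C8's ring neighbours, C7 and N9.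

A bond's progress is the share made of its change in Wiberg bond order from end to end of the path; the energies, electronic, in the gas phase, at B3LYP-D3(BJ)/def2-SVP, count from the complex of the two partners. This step's barrier is 14.7 kcal/mol and its reaction energy -49.4 kcal/mol. The saddle point has N6-C7 at 2.24 Å (bond order 0.30) and N9-C8 at 2.06 Å (bond order 0.36). On the mean the two forming bonds have come 31% of their way at the saddle point; the 158 steps of its class computed alike show a median of 30%, eight of ten between 28% and 32%: this step lies at the upper edge of that span, within a point of its end. Up to a reaction energy of -51.5 kcal/mol, their median, these steps make up the more downhill half, with saddle points at a median of 29%; the other half at 30%: within a point of each other: in this class the two halves do not part; this step is of the less downhill half. Its class beside two others computed alike, in the order of their median reaction energies; each gives that median and the median of how far the bonds have come at the saddle points: this step's class, 158 steps: -51.5 kcal/mol, 30%; a 1,3-dipolar cycloaddition of a diazo compound to an alkene, 657 steps: -23.3 kcal/mol, 34%; an electrocyclic ring opening of a cyclobutene, 210 steps: -9.5 kcal/mol, 45%. On a next step of this step's class allow for 2 points to either side of the class's median: eight of ten or more of its steps lie within that. At the more reliable ωB97M-V/def2-TZVP the median reaction energy for the 1,3-dipolar cycloaddition of a diazo compound to an alkene would be about -31 kcal/mol in place of -23.3 kcal/mol.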